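The bonds to be made and broken are named by the atom labels of `Brc1ccc([C:2]([CH:10]=[C:4]=[O:3])=[O:5])cc1.[CH2:6]=[O:9]>>Brc1ccc([C:2]2=[CH:10][C:4](=[O:3])[O:9][CH2:6][O:5]2)cc1`. The step drawn here, read from left to right, is a [4+2] cycloaddition of an alpha-oxoketene with a carbonyl compound to a 1,3-dioxin-4-one. Two new bonds are drawn on the product side: O5-C6 and C4-O9. No pair of atoms bonded on the left is separated on the right; what is gone there is the second bond of three double bonds. O5-C2 drops to a single bond, C10-C4 drops to a single bond and C6-O9 drops to a single bond, while C2-C10 rises to a double bond. In the oxoketene `[O:3]=[C:4]=[CH:10][C:2](=[O:5])c1ccc(Br)cc1`, C4 is the ketene carbon, doubly bonded to O3 and to C10. C10 carries one hydrogen and links C4 to C2, the carbonyl carbon whose oxygen is O5. C2 bears a phenyl ring with bromine para to it. The carbonyl compound `[CH2:6]=[O:9]` is formaldehyde, with two hydrogens on its carbon C6 and with O9 as its oxygen. The product `[O:3]=[C:4]1[CH:10]=[C:2](c2ccc(Br)cc2)[O:5][CH2:6][O:9]1` is one molecule with a six-membered ring. That ring runs C2, C10, C4, O9, C6, O5, and C6 stands in it as a methylene between two ring oxygens. O3 is the carbonyl oxygen on C4, outside the ring.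

The energies are electronic, in the gas phase; only the level of the energy changes: the geometries are those of B3LYP-D3(BJ)/def2-SVP; reaction energies are differences between the separate, relaxed molecules of the two sides. From B3LYP/def2-SVP to B3LYP-D3(BJ)/def2-SVP this step's reaction energy goes from -32.6 kcal/mol to -36.7 kcal/mol; the shift is -4.1 kcal/mol. Within the class, over 473 counted steps, the shift has its median at -6.1 kcal/mol; -7.6 kcal/mol to -4.3 kcal/mol holds eight of ten; among those counted, this step lies over that span. For a further step of this class, the reaction energy at B3LYP-D3(BJ)/def2-SVP is estimated as the one at B3LYP/def2-SVP less 6.1 kcal/mol, usually to within 1.8 kcal/mol (how far the span above reaches from its median); the margin tells how well the one level can stand in for the other in this class, not how accurate either is. Worked on this step, -32.6 kcal/mol less 6.1 kcal/mol makes -38.7 kcal/mol; at B3LYP-D3(BJ)/def2-SVP the calculation gives -36.7 kcal/mol, 2.0 kcal/mol away, outside the margin.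

How often such an estimate holds was counted on some computed cases of the class; for further cases it may hold less often.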